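In the step `CC[N:9]=[N+:4]=[N-:2].c1cc(C[C:8]#[CH:7])co1>>CC[n:9]1[n:4][n:2][cH:7][c:8]1Cc1ccoc1`, how far do the barrier and the reaction energy differ from level to level?

Two new bonds have to be made, N9-C8 and N2-C7, and the drawing shows none broken outright: C8-C7, drawn as a triple bond, and the azide bonds N9-N4 and N4-N2 stand in the new five-membered ring of the product. N9 keeps its ethyl group, C8 keeps its methylene link to the oxygen-containing ring, and C7 keeps its hydrogen. As drawn, from left to right, this step is a 1,3-dipolar cycloaddition of an azide to an alkyne. At the saddle point the reacting atoms N9, N4, N2, C7 and C8 form a ring of five atoms.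

The structures of the saddle point and of the minima on both sides were optimised at B3LYP-D3(BJ)/def2-SVP, in the gas phase; every other level here is a single point on those structures. How high is the barrier at the level of the optimisation? What does each single-point level give, and what shift does it carry?

The setting, unless another is named: electronic energy, B3LYP-D3(BJ)/def2-SVP, the gas phase, with a barrier measured from the separated molecules. The calculation gives an 11.7 kcal/mol barrier in electronic energy above the separated molecules at B3LYP-D3(BJ)/def2-SVP in the gas phase. The whole step comes with a -77.2 kcal/mol reaction energy in electronic energy between the separate, relaxed molecules of the two sides at B3LYP-D3(BJ)/def2-SVP in the gas phase.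

Two single-point levels keep the basis set of the optimisation. The first of these yields a 19.9 kcal/mol barrier in electronic energy above the separated molecules at B3LYP/def2-SVP//B3LYP-D3(BJ)/def2-SVP in the gas phase. For the whole step it has a -69.1 kcal/mol reaction energy in electronic energy between the separate, relaxed molecules of the two sides at B3LYP/def2-SVP//B3LYP-D3(BJ)/def2-SVP in the gas phase. In electronic energy in the gas phase, the change from B3LYP-D3(BJ)/def2-SVP to B3LYP/def2-SVP//B3LYP-D3(BJ)/def2-SVP raises the barrier, counted from the separated molecules, by 8.2 kcal/mol. The second yields an 11.6 kcal/mol barrier in electronic energy above the separated molecules at PBE0-D3(BJ)/def2-SVP//B3LYP-D3(BJ)/def2-SVP in the gas phase. Its figure for the whole step is a -86.5 kcal/mol reaction energy in electronic energy between the separate, relaxed molecules of the two sides at PBE0-D3(BJ)/def2-SVP//B3LYP-D3(BJ)/def2-SVP in the gas phase. In electronic energy in the gas phase, the change from B3LYP-D3(BJ)/def2-SVP to PBE0-D3(BJ)/def2-SVP//B3LYP-D3(BJ)/def2-SVP moves the barrier, counted from the separated molecules, by 0.1 kcal/mol: the two values count as about the same.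

Two levels then share one functional and differ in basis set. With the first basis set the saddle point stands at a 15.9 kcal/mol barrier in electronic energy above the separated molecules at M06-2X/6-31G(d)//B3LYP-D3(BJ)/def2-SVP in the gas phase. The step as a whole has a -82.3 kcal/mol reaction energy in electronic energy between the separate, relaxed molecules of the two sides at M06-2X/6-31G(d)//B3LYP-D3(BJ)/def2-SVP in the gas phase. In electronic energy in the gas phase, the change from B3LYP-D3(BJ)/def2-SVP to M06-2X/6-31G(d)//B3LYP-D3(BJ)/def2-SVP raises the barrier, counted from the separated molecules, by 4.2 kcal/mol. With the second basis set the calculation arrives at a 20.9 kcal/mol barrier in electronic energy above the separated molecules at M06-2X/def2-TZVP//B3LYP-D3(BJ)/def2-SVP in the gas phase. For the whole step there is a -73.5 kcal/mol reaction energy in electronic energy between the separate, relaxed molecules of the two sides at M06-2X/def2-TZVP//B3LYP-D3(BJ)/def2-SVP in the gas phase. In electronic energy in the gas phase, the change from B3LYP-D3(BJ)/def2-SVP to M06-2X/def2-TZVP//B3LYP-D3(BJ)/def2-SVP raises the barrier, counted from the separated molecules, by 9.2 kcal/mol.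

One level remains, and it delivers a 20.0 kcal/mol barrier in electronic energy above the separated molecules at ωB97X-D/def2-TZVP//B3LYP-D3(BJ)/def2-SVP in the gas phase. The whole step comes out with a -76.4 kcal/mol reaction energy in electronic energy between the separate, relaxed molecules of the two sides at ωB97X-D/def2-TZVP//B3LYP-D3(BJ)/def2-SVP in the gas phase. In electronic energy in the gas phase, the change from B3LYP-D3(BJ)/def2-SVP to ωB97X-D/def2-TZVP//B3LYP-D3(BJ)/def2-SVP raises the barrier, counted from the separated molecules, by 8.3 kcal/mol.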